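`C[C:7]([CH3:10])=[CH:8][N-:3][N+:4]#[C:5]c1ccoc1`

The drawn reactant carries two methyl groups on C7, and one of them, C10, holds H10. C7 is double-bonded to C8, and C8 is joined to N3, which bears a negative formal charge. N3 is joined to N4, which bears a positive formal charge. N4 is triple-bonded to C5, and C5 carries a furan ring and no hydrogen. The reaction as drawn is `C[C:7]([CH3:10])=[CH:8][N-:3][N+:4]#[C:5]c1ccoc1>>C[C:7](=[CH2:10])/[CH:8]=[N:3]\[N:4]=[CH:5]\c1ccoc1`. As drawn, from left to right, this step is a [1,6] shift of hydrogen from a methyl group, cis to the dipole on the far carbon of the vinyl group, to the nitrile carbon of an N-vinyl nitrile imine, giving an azine. This shift is one of two rival steps of this nitrile imine, and this calculation does not show it to beat the other, ring closure to a 4H-pyrazole. In the product, H10-C5 forms and H10-C10 breaks, C10-C7 rises to a double bond, C8-N3 rises to a double bond, N4-C5 drops to a double bond, and C7-C8 drops to a single bond.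

How high is the saddle point of this shift? What number does each kind of energy give, and from where is the count taken? For the energies, unless the sentence names something else, read every energy as electronic energy at ωB97M-V/def2-TZVP on geometries from B3LYP-D3(BJ)/def2-SVP in the gas phase and every barrier as measured from the reactant at its lowest located minimum. On that footing the step has a 27.1 kcal/mol barrier in electronic energy above the reactant at its lowest located minimum at ωB97M-V/def2-TZVP//B3LYP-D3(BJ)/def2-SVP in the gas phase. With zero-point energy included, the step carries a 24.4 kcal/mol barrier in electronic energy with zero-point energy above the reactant at its lowest located minimum at ωB97M-V/def2-TZVP//B3LYP-D3(BJ)/def2-SVP in the gas phase. Passing to enthalpy, the calculation places a 23.5 kcal/mol barrier in enthalpy above the reactant at its lowest located minimum at ωB97M-V/def2-TZVP//B3LYP-D3(BJ)/def2-SVP in the gas phase on this saddle point. The harmonic treatment of free energy brings a 25.9 kcal/mol barrier in free energy (harmonic, 1 atm) above the reactant at its lowest located minimum at ωB97M-V/def2-TZVP//B3LYP-D3(BJ)/def2-SVP in the gas phase. The treatment of low modes after Grimme gives each vibration an entropy between that of a harmonic oscillator and that of a free rotor, closer to the rotor the softer the vibration, and leaves zero-point energy and enthalpy harmonic. With that treatment the shift has a 25.4 kcal/mol barrier in free energy (low modes after Grimme, 1 atm) above the reactant at its lowest located minimum at ωB97M-V/def2-TZVP//B3LYP-D3(BJ)/def2-SVP in the gas phase. Turning to the other standard state, the harmonic treatment yields a 25.9 kcal/mol barrier in free energy (harmonic, 1 M) above the reactant at its lowest located minimum at ωB97M-V/def2-TZVP//B3LYP-D3(BJ)/def2-SVP in the gas phase. The treatment of low modes there yields a 25.4 kcal/mol barrier in free energy (low modes after Grimme, 1 M) above the reactant at its lowest located minimum at ωB97M-V/def2-TZVP//B3LYP-D3(BJ)/def2-SVP in the gas phase.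

All of these barriers start from the reactant at its lowest located minimum. The minimum at the reactant end of the path is a starting point of its own, and counted from it the step has a 23.4 kcal/mol barrier in electronic energy above the minimum at the reactant end of the path at ωB97M-V/def2-TZVP//B3LYP-D3(BJ)/def2-SVP in the gas phase.

What remains is where the step leads, to the azine `C=C(C)/C=N\N=C\c1ccoc1`. The path ends with a reaction energy that comes to -28.7 kcal/mol in electronic energy between the minima at the two ends of the path at ωB97M-V/def2-TZVP//B3LYP-D3(BJ)/def2-SVP in the gas phase. The path also shows a reaction energy that comes to -23.0 kcal/mol in electronic energy between the minima at the two ends of the path at B3LYP-D3(BJ)/def2-SVP in the gas phase.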